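The question is how the two orientations in which the azide `[N-]=[N+]=Nc1cccc(Cl)c1` can add to propyne `C#CC` compare, in their barriers and in their transition states.

The labelled azide is `Clc1cccc([N:2]=[N+:4]=[N-:5])c1`. N2 carries the chlorophenyl ring, with the chlorine meta to the azide group on that ring. N4 is the central nitrogen and bears the formal positive charge as drawn, while N5 is the terminal nitrogen, has no substituent and bears the formal negative charge. The labelled alkyne is `C[C:1]#[CH:3]`. C1 carries the methyl group and C3 carries a hydrogen. Each reacting end of the azide is therefore distinct, and each reacting end of the alkyne is distinct as well.

Two bonds must form, and the fork lies in which nitrogen meets which carbon. On the substituted carbon at substituted nitrogen path, drawn as `Clc1cccc([N:2]=[N+:4]=[N-:5])c1.C[C:1]#[CH:3]>>C[c:1]1[n:2](-c2cccc(Cl)c2)[n:4][n:5][cH:3]1`, N2-C1 forms and N5-C3 forms. The product is `Cc1cnnn1-c1cccc(Cl)c1`, a five-membered ring in which the methyl group and the chlorophenyl ring stand on neighbouring ring atoms. On the substituted carbon at terminal nitrogen path, drawn as `Clc1cccc([N:2]=[N+:4]=[N-:5])c1.C[C:1]#[CH:3]>>C[c:1]1[n:5][n:4][n:2](-c2cccc(Cl)c2)[cH:3]1`, N2-C3 forms and N5-C1 forms. The product is `C[c:1]1[cH:3][n:2](-c2cccc(Cl)c2)[n:4][n:5]1`, again a five-membered ring, but here the two groups stand on ring atoms that are not neighbours, with C3 and its hydrogen between them.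

The forecaster reasoned that the two ends of each partner would differ only weakly in electronic terms. The forecaster argued that pairing N5 with C3 and N2 with C1 would suit the orbitals if the azide acted as the donor, and that pairing N2 with C3 and N5 with C1 would suit an azide acting as the acceptor; the latter premise is probably mistaken, since the azide's electrophilic end, N5, is better matched with the more nucleophilic alkyne carbon, C3. On that premise, the forecaster thought that the meta chlorine should lower the azide orbitals a little and nudge the balance towards the second pairing. The forecaster expected that the methyl group and the aryl ring would approach each other on the substituted carbon at substituted nitrogen path, and that this repulsion would raise that path somewhat. The forecaster judged that the weak electronic preference and the repulsion would roughly balance, and that the two barriers would come out about the same.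

For the energies, unless something else is named, barriers are counted from the separated molecules and given in electronic energy, in the gas phase, at ωB97M-V/def2-TZVP//B3LYP-D3(BJ)/def2-SVP. The blind forecast that the two barriers would come out about the same holds: the barrier in electronic energy above the separated molecules at ωB97M-V/def2-TZVP//B3LYP-D3(BJ)/def2-SVP in the gas phase on the substituted carbon at terminal nitrogen path, 20.8 kcal/mol, and that on the substituted carbon at substituted nitrogen path, 20.3 kcal/mol, are about the same.

On the gap between the two paths, the barrier in electronic energy above the separated molecules at ωB97M-V/def2-TZVP//B3LYP-D3(BJ)/def2-SVP in the gas phase of the substituted carbon at substituted nitrogen path and that of the substituted carbon at terminal nitrogen path lie 0.5 kcal/mol apart, which counts as about the same. The substituted carbon at substituted nitrogen path and the substituted carbon at terminal nitrogen path lie too close to name a winner.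

How far have the new bonds come at the two transition states? The bond orders are of Wiberg's kind, in the IAO basis, at B3LYP-D3(BJ)/def2-SVP. On the substituted carbon at substituted nitrogen path the reacting atoms form a ring of five atoms at the transition state. Of the two bonds on this path, N2-C1 has made 19% of its change in bond order at the transition state of the substituted carbon at substituted nitrogen path, and N5-C3 has made 26% of its change in bond order.

Turning to the other orientation, N2-C3 has made 22% of its change in bond order at the transition state of the substituted carbon at terminal nitrogen path, and N5-C1 has made 24% of its change in bond order. At the transition state of the substituted carbon at terminal nitrogen path, N5-C1 and N2-C3 are about equally far along.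

Two measures now set the transition states beside each other. The mean share of their change in bond order that the two forming bonds have made at the transition state of the substituted carbon at terminal nitrogen path, 23%, and that at the transition state of the substituted carbon at substituted nitrogen path, 23%, are about the same. On the balance between the two forming bonds, the synchronicity at the transition state of the substituted carbon at terminal nitrogen path, 0.96, is larger than that at the transition state of the substituted carbon at substituted nitrogen path, 0.85. As for the position of these structures along the paths, the transition state is early in both paths.

The two products are isomers that differ in the placing of the methyl group relative to the aryl nitrogen. Between the separated partners and these products, the reaction energy in electronic energy between the separate, relaxed molecules of the two sides at ωB97M-V/def2-TZVP//B3LYP-D3(BJ)/def2-SVP in the gas phase on the substituted carbon at terminal nitrogen path, -70.7 kcal/mol, and that on the substituted carbon at substituted nitrogen path, -70.1 kcal/mol, are about the same.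

A last comparison concerns the barriers of the two paths: the barrier in electronic energy above the separated molecules at B3LYP-D3(BJ)/def2-SVP in the gas phase on the substituted carbon at terminal nitrogen path, 15.0 kcal/mol, and that on the substituted carbon at substituted nitrogen path, 14.3 kcal/mol, are about the same.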